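The question is how high the barrier of this step stands at each level of theory on hand, and what shift each level brings against the level of the geometry.

In the reaction as drawn, `CNC(=O)[C@@H]1C[C@@H:6]2[CH:5]=[N:3][C@H:4]1[N:1]=[N:8]2>>CNC(=O)[C@@H]1C[CH:6]=[CH:5][N:3]=[CH:4]1.[N:8]#[N:1]`, the methylamide group sits on a ring carbon bonded to C4, and a methylene carbon joins that ring carbon to C6. C4 and C6 are the two bridgeheads of a bicycle with three bridges of two atoms each: N1 and N8 joined by a double bond, N3 and C5 joined by a double bond, and the two carbons just named. Reading the two sides against each other, two bonds break, C6-N8 and N1-C4. C6-C5 rises to a double bond, C4-N3 rises to a double bond, N1-N8 rises to a triple bond, and N3-C5 drops to a single bond. N1 and N8 leave as dinitrogen, and the ring left behind is six-membered and still bears the methylamide group. The step drawn here, read from left to right, is a retro-Diels-Alder loss of dinitrogen from the bicyclic adduct of an azine and an alkene.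

The saddle point and the minima on both sides were optimised at B3LYP-D3(BJ)/def2-SVP in the gas phase, and every other level here is a single point on those geometries. How high is the saddle point at the geometry's own level? What do the other levels give for it? And how far does each of them stand from the geometry's own level?

What follows is electronic energy at B3LYP-D3(BJ)/def2-SVP in the gas phase wherever nothing else is named, with each barrier counted from the reactant at its lowest located minimum. The geometry's own level returns an 8.4 kcal/mol barrier in electronic energy above the reactant at its lowest located minimum at B3LYP-D3(BJ)/def2-SVP in the gas phase. A change of basis set gives an 8.5 kcal/mol barrier in electronic energy above the reactant at its lowest located minimum at B3LYP-D3(BJ)/6-31G(d)//B3LYP-D3(BJ)/def2-SVP in the gas phase. The next single point on the same structures yields a 12.1 kcal/mol barrier in electronic energy above the reactant at its lowest located minimum at PBE0-D3(BJ)/def2-SVP//B3LYP-D3(BJ)/def2-SVP in the gas phase. The one after it brings an 11.7 kcal/mol barrier in electronic energy above the reactant at its lowest located minimum at ωB97M-V/def2-TZVP//B3LYP-D3(BJ)/def2-SVP in the gas phase. The series closes with a 12.2 kcal/mol barrier in electronic energy above the reactant at its lowest located minimum at ωB97X-D/def2-TZVP//B3LYP-D3(BJ)/def2-SVP in the gas phase.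

Now the two ends of the step, the bicycle on one side and the ring with dinitrogen on the other. The geometry's own level delivers a reaction energy in electronic energy between the separate, relaxed molecules of the two sides at B3LYP-D3(BJ)/def2-SVP in the gas phase that comes to -29.7 kcal/mol. The change of basis set delivers a reaction energy in electronic energy between the separate, relaxed molecules of the two sides at B3LYP-D3(BJ)/6-31G(d)//B3LYP-D3(BJ)/def2-SVP in the gas phase that comes to -27.7 kcal/mol. Next in the series stands a reaction energy in electronic energy between the separate, relaxed molecules of the two sides at PBE0-D3(BJ)/def2-SVP//B3LYP-D3(BJ)/def2-SVP in the gas phase that comes to -21.7 kcal/mol. The one after it has a reaction energy in electronic energy between the separate, relaxed molecules of the two sides at ωB97M-V/def2-TZVP//B3LYP-D3(BJ)/def2-SVP in the gas phase that comes to -33.4 kcal/mol. The series closes with a reaction energy in electronic energy between the separate, relaxed molecules of the two sides at ωB97X-D/def2-TZVP//B3LYP-D3(BJ)/def2-SVP in the gas phase that comes to -33.4 kcal/mol.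

Back to the barrier, level by level in the same order. For the change of basis set, with B3LYP-D3(BJ)/def2-SVP as the reference, B3LYP-D3(BJ)/6-31G(d)//B3LYP-D3(BJ)/def2-SVP moves the barrier, counted from the reactant at its lowest located minimum, by no more than 0.1 kcal/mol, which counts as about the same, in electronic energy in the gas phase. Next in the series, with B3LYP-D3(BJ)/def2-SVP as the reference, PBE0-D3(BJ)/def2-SVP//B3LYP-D3(BJ)/def2-SVP gives a barrier, counted from the reactant at its lowest located minimum, that is 3.7 kcal/mol higher, in electronic energy in the gas phase. The one after it reads like this in the calculation: with B3LYP-D3(BJ)/def2-SVP as the reference, ωB97M-V/def2-TZVP//B3LYP-D3(BJ)/def2-SVP gives a barrier, counted from the reactant at its lowest located minimum, that is 3.3 kcal/mol higher, in electronic energy in the gas phase. To close the series, with B3LYP-D3(BJ)/def2-SVP as the reference, ωB97X-D/def2-TZVP//B3LYP-D3(BJ)/def2-SVP gives a barrier, counted from the reactant at its lowest located minimum, that is 3.8 kcal/mol higher, in electronic energy in the gas phase.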